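Two bonds have to go in `CC(C)C(=O)[C@@H]1C[C@H:2]2[CH:4]=[CH:8][C@@H:7]1[N:6]=[N:1]2>>CC(C)C(=O)[C@@H]1C[CH:2]=[CH:4][CH:8]=[CH:7]1.[N:1]#[N:6]`: C2-N1 and N6-C7, the two carbon-nitrogen links that tie the nitrogen bridge into the ring. Nothing new is tied together; the remaining changes are a reshuffling among atoms already joined. C2-C4 rises to a double bond, C7-C8 rises to a double bond and C8-C4 drops to a single bond, while N1-N6 rises to a triple bond and leaves as dinitrogen. The carbon ring of six atoms stays closed and ends up as a cyclohexadiene carrying the isopropyl ketone group. That ketone group stands on the ring carbon next to C7, and a methylene separates that carbon from C2.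

The step drawn here, read from left to right, is a retro-Diels-Alder loss of dinitrogen from the bridged adduct of an azine and an alkene or allene.

What I want from a calculation here is a figure for the climb to the saddle point, and the open questions are plain. How high is that climb? Does the figure stay put when the kind of energy is swapped? How far does it move with the method, on the same geometries? And what does a solvent do to it?

A convention comes first: unless something else is named, barriers are counted from the reactant at its lowest located minimum and given in electronic energy, in the gas phase, at ωB97M-V/def2-TZVP//B3LYP-D3(BJ)/def2-SVP. The climb from the bridged reactant comes out as a 10.2 kcal/mol barrier above the reactant at its lowest located minimum, in electronic energy at ωB97M-V/def2-TZVP//B3LYP-D3(BJ)/def2-SVP in the gas phase. With the zero-point term in, the calculation places it at an 8.3 kcal/mol barrier above the reactant at its lowest located minimum, in electronic energy with zero-point energy at ωB97M-V/def2-TZVP//B3LYP-D3(BJ)/def2-SVP in the gas phase. Enthalpy puts it at an 8.6 kcal/mol barrier above the reactant at its lowest located minimum, in enthalpy at ωB97M-V/def2-TZVP//B3LYP-D3(BJ)/def2-SVP in the gas phase.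

The free energy of activation is the gap in Gibbs free energy between the saddle point and the starting minimum, the quantity that a rate equation takes in.

The harmonic treatment gives an 8.0 kcal/mol barrier above the reactant at its lowest located minimum, in free energy (harmonic, 1 atm) at ωB97M-V/def2-TZVP//B3LYP-D3(BJ)/def2-SVP in the gas phase. Moving the standard state gives an 8.0 kcal/mol barrier above the reactant at its lowest located minimum, in free energy (harmonic, 1 M) at ωB97M-V/def2-TZVP//B3LYP-D3(BJ)/def2-SVP in the gas phase. Handling the low vibrations differently gives an 8.1 kcal/mol barrier above the reactant at its lowest located minimum, in free energy (low modes after Grimme, 1 atm) at ωB97M-V/def2-TZVP//B3LYP-D3(BJ)/def2-SVP in the gas phase. That treatment at the other standard state comes to an 8.1 kcal/mol barrier above the reactant at its lowest located minimum, in free energy (low modes after Grimme, 1 M) at ωB97M-V/def2-TZVP//B3LYP-D3(BJ)/def2-SVP in the gas phase.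

The method that produced the geometries has its own shifts. There, the barrier, counted from the reactant at its lowest located minimum, falls by 1.9 kcal/mol when electronic energy with zero-point energy takes the place of electronic energy at B3LYP-D3(BJ)/def2-SVP in the gas phase. Next, the barrier, counted from the reactant at its lowest located minimum, falls by 1.6 kcal/mol when enthalpy takes the place of electronic energy at B3LYP-D3(BJ)/def2-SVP in the gas phase. Then, the barrier, counted from the reactant at its lowest located minimum, falls by 2.1 kcal/mol when free energy (low modes after Grimme, 1 M) takes the place of electronic energy at B3LYP-D3(BJ)/def2-SVP in the gas phase.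

Now the method, with the structures left alone: on the geometries optimised at B3LYP-D3(BJ)/def2-SVP, the saddle point's and those of the minima on both sides, the barrier in electronic energy above the reactant at its lowest located minimum in the gas phase comes to 6.9 kcal/mol at B3LYP-D3(BJ)/def2-SVP, 9.7 kcal/mol at M06-2X/6-31G(d), 9.0 kcal/mol at M06-2X/def2-TZVP, 9.5 kcal/mol at PBE0-D3(BJ)/def2-TZVP and 10.2 kcal/mol at ωB97M-V/def2-TZVP. Taken one at a time, set against B3LYP-D3(BJ)/def2-SVP, M06-2X/6-31G(d)//B3LYP-D3(BJ)/def2-SVP raises the barrier, counted from the reactant at its lowest located minimum, by 2.8 kcal/mol; both barriers are in electronic energy in the gas phase. Likewise, set against B3LYP-D3(BJ)/def2-SVP, M06-2X/def2-TZVP//B3LYP-D3(BJ)/def2-SVP raises the barrier, counted from the reactant at its lowest located minimum, by 2.1 kcal/mol; both barriers are in electronic energy in the gas phase. For the third comparison, set against B3LYP-D3(BJ)/def2-SVP, PBE0-D3(BJ)/def2-TZVP//B3LYP-D3(BJ)/def2-SVP raises the barrier, counted from the reactant at its lowest located minimum, by 2.6 kcal/mol; both barriers are in electronic energy in the gas phase.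

Solvent comes last. Here, going from the gas phase to a conductor-like polarizable continuum model of acetonitrile at B3LYP-D3(BJ)/def2-SVP, in electronic energy, raises the barrier, counted from the reactant at its lowest located minimum, by 1.8 kcal/mol. With a second model, going from the gas phase to the SMD (solvation model based on density) continuum model of acetonitrile at B3LYP-D3(BJ)/def2-SVP, in electronic energy, raises the barrier, counted from the reactant at its lowest located minimum, by 2.1 kcal/mol. Next, going from the gas phase to a conductor-like polarizable continuum model of toluene at B3LYP-D3(BJ)/def2-SVP, in electronic energy, moves the barrier, counted from the reactant at its lowest located minimum, by 1.0 kcal/mol: the two values count as about the same. Finally, going from the gas phase to the SMD (solvation model based on density) continuum model of toluene at B3LYP-D3(BJ)/def2-SVP, in electronic energy, moves the barrier, counted from the reactant at its lowest located minimum, by 1.0 kcal/mol: the two values count as about the same.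

Where does the step lead? The step delivers a -37.1 kcal/mol reaction energy between the minima at the two ends of the path, in electronic energy at B3LYP-D3(BJ)/def2-SVP in the gas phase. The path shows a -39.7 kcal/mol reaction energy between the minima at the two ends of the path, in electronic energy at ωB97M-V/def2-TZVP//B3LYP-D3(BJ)/def2-SVP in the gas phase.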